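`N#CC[N:2]=[N+:6]=[N-:5].CCOC(=O)[C:7]#[CH:8]`

Groups at the reacting atoms, as drawn. In the azide, N2 carries a methylene that bears a cyano group; N6 is the middle nitrogen, with a formal plus charge, and N5 is the bare end, with a formal minus charge. In the alkyne, C7 carries the ethyl ester group through its carbonyl carbon, and C8 is the terminal carbon, with one hydrogen. The step: `N#CC[N:2]=[N+:6]=[N-:5].CCOC(=O)[C:7]#[CH:8]>>CCOC(=O)[c:7]1[n:5][n:6][n:2](CC#N)[cH:8]1`. The step drawn here, read from left to right, is a 1,3-dipolar cycloaddition of an azide to an alkyne.

The left side is two separate molecules: the azide, a nitrile with the azide group on its methylene, and the alkyne, ethyl propiolate. The right side is one molecule, a triazole whose five ring atoms are N2, N6, N5, C7 and C8. Two bonds are new. N2-C8 forms, joining the substituted azide nitrogen to the terminal alkyne carbon. N5-C7 forms, joining the bare azide end to the ester-bearing carbon. No bond breaks as drawn. C8-C7, a triple bond on the left, is a ring bond on the right, and N2-N6 and N6-N5 are ring bonds there too. The product is drawn with no formal charges.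

The two levels differ in how the energy is computed, not in the structures: the geometries are those of B3LYP-D3(BJ)/def2-SVP; all energies are electronic energies in the gas phase; by reaction energy is meant the difference between the separate, relaxed molecules of the two sides. From M06-2X/def2-TZVP to ωB97M-V/def2-TZVP this step's reaction energy goes from -75.4 kcal/mol to -78.3 kcal/mol, a shift of -2.9 kcal/mol. Within the class, over 427 counted steps, the shift has its median at -3.5 kcal/mol; -4.5 kcal/mol to -3.1 kcal/mol holds eight of ten; this step, one of those counted, lies over that span. As to a further step of the class, take 3.5 kcal/mol off the value at M06-2X/def2-TZVP, and the result estimates that step's reaction energy at ωB97M-V/def2-TZVP, give or take 1.0 kcal/mol, that span's farthest reach from its median; the margin tells how well the one level can stand in for the other in this class, not how accurate either is. Applied to this step, the rule turns -75.4 kcal/mol into -78.9 kcal/mol (less 3.5 kcal/mol), against -78.3 kcal/mol at ωB97M-V/def2-TZVP, a gap of 0.6 kcal/mol, inside the margin; a step beyond the span's end nearer the median can still lie inside the margin, which is the span's longer side.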